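Bonds to make and break, with the labels taken from `C(=O)(NC1CC(C)(C)NC(C)(C1)C)C(N(c1[c:2]c(c(cc1)Cl)OC)C[CH:7]=[CH2:8])=O>>C(C(NC1CC(C)(NC(C)(C1)C)C)=O)(=O)N1C[CH:7][CH2:8][c:2]2c1ccc(Cl)c2OC`. C8-C2 is the new bond. As drawn, nothing breaks, and C8-C7 drops to a single bond. As drawn, the step is a closure of a six-membered ring by an aryl radical at an allyl group.

Neighbours of the reacting atoms: C2 is the ring carbon carrying the radical, and it sits between the ring carbon bearing the methoxy group and the ring carbon bearing nitrogen. The chlorine stands on the aromatic ring too, next to the methoxy carbon. C8 is the terminal methylene of the allyl group. C7 is the inner carbon of that group, linked through a methylene to the same nitrogen. That nitrogen also carries a chain with two adjacent carbonyl groups, ending in an amide to a piperidine ring with four methyl groups. In the product the unpaired electron is drawn on C7, and C8 is joined to both C2 and C7.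

Open questions: how close are C8 and C2 at the transition state? How far has C8-C7 stretched there? What is the barrier, and where does the step finish?

The optimised structures give a C8-C2 separation of 2.29 Å in the transition state and C8-C2 measuring 1.51 Å in the path's last minimum. For the other bond, the computation gives a C8-C7 separation of 1.32 Å at the path's reactant end, C8-C7 measuring 1.35 Å at the saddle point and C8-C7 measuring 1.49 Å at the path's end.

For the energies, the scale is gas-phase electronic energy, from the path's first minimum. Behind the energies and geometries stands the neural network potential OrbMol v2. The step faces a barrier of 5.0 kcal/mol. On the energy balance, the computation returns a -37.7 kcal/mol reaction energy, from start to end of the path. A single initial conformer lies behind the barrier. The potential stands in for ωB97M-V/def2-TZVPD.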